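Look at the two molecules as drawn before you think of any energy. The diene `[CH2:6]=[C:4](C)/[CH:1]=[CH:8]/Cl` carries a chlorine on its end carbon C8 and a methyl group on C4, while C6 is a plain methylene end. The partner `[CH2:3]=[CH:9]C(=O)C(F)(F)F` has its trifluoroacetyl group on C9, and C3 is again a methylene end. What has to happen? C6-C3 forms and C8-C9 forms, so a ring closes. In the same step C6-C4, C1-C8 and C3-C9 each drop to a single bond, and C4-C1 rises to a double bond. In the product `CC1=C[C@H](Cl)[C@@H](C(=O)C(F)(F)F)CC1` the chlorine and the trifluoroacetyl group stand on neighbouring ring carbons. The reacting atoms form a ring of six at the transition state, and the path treated is the exo one.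

How high would you put the climb from the structures alone? The forecaster reasoned that the trifluoromethyl ketone would speed the addition strongly against a plain alkene. It thought that the methyl group would help the diene somewhat, while the chlorine was thought to pull electrons away from it. The barrier was therefore expected to lie clearly below that of an unactivated pair. For the reaction energy the forecaster argued that trading two pi bonds for two sigma bonds in a six-membered ring should release much energy. It thought that the chlorine's lost conjugation would take a little of that back.

Now you need a convention: unless something else is named, an energy here is an electronic energy at ωB97M-V/def2-TZVP on geometries from B3LYP-D3(BJ)/def2-SVP in the gas phase, and a barrier is counted from the separated molecules. For this saddle point the calculation finds a 14.3 kcal/mol barrier in electronic energy above the separated molecules at ωB97M-V/def2-TZVP//B3LYP-D3(BJ)/def2-SVP in the gas phase. On the height of the climb, the blind forecast of 14.0 kcal/mol for the barrier in electronic energy above the separated molecules at ωB97M-V/def2-TZVP//B3LYP-D3(BJ)/def2-SVP in the gas phase was 0.3 kcal/mol too low, which counts as a hit. The two sides of the reaction are separated by a -47.4 kcal/mol reaction energy in electronic energy between the separate, relaxed molecules of the two sides at ωB97M-V/def2-TZVP//B3LYP-D3(BJ)/def2-SVP in the gas phase. The blind forecast of -37.0 kcal/mol for the reaction energy in electronic energy between the separate, relaxed molecules of the two sides at ωB97M-V/def2-TZVP//B3LYP-D3(BJ)/def2-SVP in the gas phase was 10.4 kcal/mol too high.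

From where else can you count? The two partners form a complex, and from there the same saddle point has a 17.7 kcal/mol barrier in electronic energy above the complex of the two partners at ωB97M-V/def2-TZVP//B3LYP-D3(BJ)/def2-SVP in the gas phase.

What do other levels make of the same geometries? Here keeping the structures of the saddle point and of the minima on both sides as B3LYP-D3(BJ)/def2-SVP gave them, the barrier in electronic energy above the separated molecules in the gas phase is 5.4 kcal/mol at B3LYP-D3(BJ)/def2-SVP, 15.2 kcal/mol at B3LYP/6-31G(d), 9.8 kcal/mol at B3LYP-D3(BJ)/def2-TZVP, 3.9 kcal/mol at PBE0-D3(BJ)/def2-SVP and 14.3 kcal/mol at ωB97M-V/def2-TZVP. Measured against the geometry's own level, set against B3LYP-D3(BJ)/def2-SVP, B3LYP/6-31G(d)//B3LYP-D3(BJ)/def2-SVP raises the barrier, counted from the separated molecules, by 9.7 kcal/mol, both in electronic energy in the gas phase. With another basis, set against B3LYP-D3(BJ)/def2-SVP, B3LYP-D3(BJ)/def2-TZVP//B3LYP-D3(BJ)/def2-SVP raises the barrier, counted from the separated molecules, by 4.3 kcal/mol, both in electronic energy in the gas phase. With another functional, set against B3LYP-D3(BJ)/def2-SVP, PBE0-D3(BJ)/def2-SVP//B3LYP-D3(BJ)/def2-SVP lowers the barrier, counted from the separated molecules, by 1.6 kcal/mol, both in electronic energy in the gas phase.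

And a surrounding medium? For acetonitrile in one model, going from the gas phase to the SMD (solvation model based on density) continuum model of acetonitrile at B3LYP-D3(BJ)/def2-SVP, in electronic energy, lowers the barrier, counted from the separated molecules, by 1.3 kcal/mol. For toluene, going from the gas phase to the SMD (solvation model based on density) continuum model of toluene at B3LYP-D3(BJ)/def2-SVP, in electronic energy, moves the barrier, counted from the separated molecules, by 0.4 kcal/mol, which counts as about the same.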